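Which bonds have to be made and broken in `[N-:4]=[N+:3]=[O:6].c1cncc(C[C:1]#[CH:2])c1>>c1cncc(C[c:1]2[n:4][n:3][o:6][cH:2]2)c1`, and what barrier does this step have?

The step drawn here, read from left to right, is a 1,3-dipolar cycloaddition of nitrous oxide to an alkyne.

Two bonds have to be made, O6-C2 and N4-C1, and none is drawn as broken outright. Nitrous oxide, `[N-:4]=[N+:3]=[O:6]`, is a chain of three atoms with N3 in the middle: N3 carries the positive formal charge, the terminal N4 carries the negative one, and the terminal O6 carries none. The alkyne `c1cncc(C[C:1]#[CH:2])c1` is a pyridine ring with a methylene group meta to the ring nitrogen. That methylene group links the ring to C1, the inner carbon of the triple bond, and C2 is the terminal carbon, which bears the hydrogen. O6 attaches to the hydrogen-bearing carbon, and N4 attaches to the carbon that bears the methylene group. In the product `c1cncc(C[c:1]2[n:4][n:3][o:6][cH:2]2)c1`, O6-N3 drops to a single bond, and C2-C1, a triple bond in the alkyne, stands as an aromatic ring bond. New in the product is a five-membered aromatic ring of O6, N3, N4, C1 and C2, drawn with no formal charges; C1 now bears the methylene group and C2 its hydrogen.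

Both barriers are electronic energies in the gas phase, counted from the separated molecules, on geometries from B3LYP-D3(BJ)/def2-SVP. 32.2 kcal/mol at M06-2X/def2-TZVP, 28.9 kcal/mol at ωB97M-V/def2-TZVP: this step's barrier moves by -3.3 kcal/mol between the two. In its class 119 steps are computed alike, median move -3.2 kcal/mol; eight of ten moves range from -3.5 kcal/mol to -3.0 kcal/mol: this step lies inside that span. Add the class's median to a barrier at M06-2X/def2-TZVP: in eight of ten or more of these steps the sum lay within 0.3 kcal/mol of the barrier at ωB97M-V/def2-TZVP; on a next step of the class allow for as much. Left as it stands, this step's 32.2 kcal/mol at M06-2X/def2-TZVP lies 3.3 kcal/mol from its barrier at ωB97M-V/def2-TZVP; the median puts the sum at 29.0 kcal/mol, a distance of 0.1 kcal/mol: within the allowance. The 119 steps counted include this step.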